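Look at what sits on the reacting atoms in `CC(=O)/[CH:6]=[N+:9](/C)[O-:5].C[C:7](C)=[CH:3]C(F)F>>CC(=O)[C@@H:6]1[N:9](C)[O:5][C:7](C)(C)[C@H:3]1C(F)F`. In the left-hand molecule C6 carries an acetyl group and one hydrogen, and its neighbour N9 carries a methyl group and O5, with a positive charge on N9 and a negative one on O5. In the second molecule C7 carries two methyl groups, and its neighbour C3 carries one hydrogen and the difluoromethyl group. The step drawn here, read from left to right, is a 1,3-dipolar cycloaddition of a nitrone to an alkene. C6-C3 forms and O5-C7 forms, and these two new bonds close a ring. C6-N9 drops to a single bond, and C3-C7 drops to a single bond. The product has a ring of five atoms: C6, N9, O5, C7 and C3. The transition state on this path is endo, with the difluoromethyl group as the reference group on the alkene, and s-trans at the carbonyl group on C6.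

A synthetic chemist wants to know what this step costs. How high is the barrier? From which starting point is it counted? How far does the number move when the method or the surroundings change? Those questions need a frame for the energy. The setting, unless another is named: electronic energy, ωB97M-V/def2-TZVP//B3LYP-D3(BJ)/def2-SVP, the gas phase, with a barrier measured from the separated molecules. The calculation puts the climb to the saddle point at a barrier of 10.8 kcal/mol at ωB97M-V/def2-TZVP//B3LYP-D3(BJ)/def2-SVP in the gas phase, in electronic energy, above the separated molecules.

When I weigh out two reagents I think of them as separate molecules, and that is the zero used so far. The two partners also form a complex, and the path can start there. The same saddle point, counted from that complex, carries a barrier of 19.2 kcal/mol at ωB97M-V/def2-TZVP//B3LYP-D3(BJ)/def2-SVP in the gas phase, in electronic energy, above the complex of the two partners. How far apart do the two zeros lie on the level of the geometries? Counted from the complex of the two partners the barrier in electronic energy at B3LYP-D3(BJ)/def2-SVP in the gas phase is 11.0 kcal/mol higher than counted from the separated molecules. One caution: in a basis of this size each partner borrows the other's basis functions once the two are close, which lowers the complex and the transition state by a few kcal/mol against the separated molecules (basis-set superposition).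

Now the method. Keep the geometries and swap only the energy calculation. On the geometries optimised at B3LYP-D3(BJ)/def2-SVP, the saddle point's and those of the minima on both sides, the barrier in electronic energy above the separated molecules in the gas phase comes to 5.6 kcal/mol at B3LYP-D3(BJ)/def2-SVP, 17.3 kcal/mol at B3LYP/6-31G(d), 12.4 kcal/mol at B3LYP-D3(BJ)/def2-TZVP, 9.1 kcal/mol at M06-2X/6-311+G(d,p) and 10.8 kcal/mol at ωB97M-V/def2-TZVP. Three of them can be set against the level that produced the geometries. For the first comparison, in electronic energy in the gas phase, the change from B3LYP-D3(BJ)/def2-SVP to B3LYP/6-31G(d)//B3LYP-D3(BJ)/def2-SVP raises the barrier, counted from the separated molecules, by 11.7 kcal/mol. In the second, in electronic energy in the gas phase, the change from B3LYP-D3(BJ)/def2-SVP to B3LYP-D3(BJ)/def2-TZVP//B3LYP-D3(BJ)/def2-SVP raises the barrier, counted from the separated molecules, by 6.8 kcal/mol. In the third, in electronic energy in the gas phase, the change from B3LYP-D3(BJ)/def2-SVP to M06-2X/6-311+G(d,p)//B3LYP-D3(BJ)/def2-SVP raises the barrier, counted from the separated molecules, by 3.5 kcal/mol.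

Last comes the surrounding medium, tried with two continuum models for each of two solvents. For the one solvent, the barrier, counted from the separated molecules, rises by 3.9 kcal/mol on the way from the gas phase into a conductor-like polarizable continuum model of acetonitrile, at B3LYP-D3(BJ)/def2-SVP, in electronic energy, and the barrier, counted from the separated molecules, rises by 4.2 kcal/mol on the way from the gas phase into the SMD (solvation model based on density) continuum model of acetonitrile, at B3LYP-D3(BJ)/def2-SVP, in electronic energy. For the other solvent, the barrier, counted from the separated molecules, rises by 2.1 kcal/mol on the way from the gas phase into a conductor-like polarizable continuum model of toluene, at B3LYP-D3(BJ)/def2-SVP, in electronic energy, and the barrier, counted from the separated molecules, rises by 3.1 kcal/mol on the way from the gas phase into the SMD (solvation model based on density) continuum model of toluene, at B3LYP-D3(BJ)/def2-SVP, in electronic energy.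

And where does the step lead? The path shows a reaction energy of -18.8 kcal/mol at B3LYP-D3(BJ)/def2-SVP in the gas phase, in electronic energy, between the minima at the two ends of the path. The step has a reaction energy of -26.1 kcal/mol at ωB97M-V/def2-TZVP//B3LYP-D3(BJ)/def2-SVP in the gas phase, in electronic energy, between the minima at the two ends of the path.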